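Let's begin with what you can read off the drawing, the groups on and next to the reacting atoms: `c1cncc(-c2cccc([C:7]3=[CH:5][C:10](=[O:4])[C:3](=[O:6])[O:9]3)c2)c1>>c1cncc(-c2cccc([C:7]([CH:5]=[C:10]=[O:4])=[O:9])c2)c1.[C-:3]#[O+:6]`. As drawn, from left to right, this step is a loss of carbon monoxide from a furan-2,3-dione to an alpha-oxoketene.

Take the left side. The reactant `[O:4]=[C:10]1[CH:5]=[C:7](c2cccc(-c3cccnc3)c2)[O:9][C:3]1=[O:6]` holds a five-membered ring with one oxygen atom in it. What is bonded to what? O9 is bonded to C3 and to C7. C3 carries O6 as a carbonyl oxygen and is bonded to C10, which carries O4 as a further carbonyl oxygen. C10 is bonded to C5, and C5, which bears one hydrogen, is joined to C7 by a double bond. What sits on C7? You find a benzene ring there, and at the meta position of that benzene ring stands a pyridine ring.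

Now the right side, where you have two molecules. Which bonds are gone? O9-C3 breaks and C3-C10 breaks, and the ring is open. Is there a new bond between atoms that were apart? There is none: each bonded pair on the right is already a bonded pair on the left. In the open chain of `[O:4]=[C:10]=[CH:5][C:7](=[O:9])c1cccc(-c2cccnc2)c1`, O9-C7 rises to a double bond, C5-C7 drops to a single bond, and C10-C5 rises to a double bond. C7 is then a ketone carbon bearing the benzene ring, and C10 stands between C5 and O4 with a double bond on each side. What of C3 and O6? They make up carbon monoxide, `[C-:3]#[O+:6]`, drawn with a triple bond, a formal minus charge on C3 and a formal plus charge on O6.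

Each reaction energy is taken between the separate, relaxed molecules of the two sides; one set of geometries, optimised at B3LYP-D3(BJ)/def2-SVP, serves both levels; electronic energies in the gas phase are used throughout. At B3LYP-D3(BJ)/def2-SVP this step's reaction energy is 22.2 kcal/mol; at ωB97M-V/def2-TZVP it is 14.1 kcal/mol, a shift of -8.1 kcal/mol. In this class, with 350 steps counted, the shift has its median at -8.0 kcal/mol; -8.7 kcal/mol to -6.3 kcal/mol holds eight of ten; this step, one of those counted, lies inside that span. With a further step of this class in hand, the reaction energy at ωB97M-V/def2-TZVP is estimated as the one at B3LYP-D3(BJ)/def2-SVP less 8.0 kcal/mol, with a margin of 1.7 kcal/mol, as far as that span reaches from the median; the margin is on the shift between the two levels alone, not on how accurate either level is. For this step the rule yields 22.2 kcal/mol less 8.0 kcal/mol, that is 14.2 kcal/mol, against 14.1 kcal/mol at ωB97M-V/def2-TZVP; the difference, 0.1 kcal/mol, is inside the margin.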